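`C=C(N([OH:2])[CH:5]=[CH2:8])[NH:7]C`

The bonds that change lie in a ring of seven atoms at the transition state, and the named atoms H2, O2, C5, N7 and C8 all belong to it. The reactant is `C=C(N([OH:2])[CH:5]=[CH2:8])[NH:7]C`, the product `C=C1N([O-:2])[C@@H:5]([CH3:8])[N@H+:7]1C`.

What has to happen can be read from the two structures. In the reactant O2 carries H2, C5 and C8 are the two carbons of a vinyl group on the hydroxylamine nitrogen, and N7 is the nitrogen of the methylamino group. In the product N7 is bonded to C5, so a ring of four atoms has closed. The former H2 sits on C8, which has become a methyl group. O2 bears a negative formal charge and N7 a positive one.

That gives four changes. N7-C5 forms. C8-H2 forms. O2-H2 breaks. C5-C8 drops to a single bond.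

Three questions are open. Does the ring closure come before the hydrogen transfer, or the other way round? Where on the path does the transition state lie? How high is the climb?

Two conventions are needed for the walk along the path. For the energies, barriers are counted from the minimum at the reactant end of the path; unless something else is named they are given in electronic energy, in the gas phase, at B3LYP-D3(BJ)/def2-SVP. For the bonds, bond orders are Wiberg bond orders in the IAO basis.

The place to look in the middle of the path is the distance between the nitrogen and the vinyl carbon, set against the position of the hydrogen between oxygen and carbon. The calculation gives that at 51% of the stretch of the path in which the bonds change the electronic energy at B3LYP-D3(BJ)/def2-SVP in the gas phase is 58.1 kcal/mol above the minimum at the reactant end of the path, with N7-C5 at 1.75 Å (bond order 0.51), C8-H2 at 1.80 Å (0.14), O2-H2 at 1.02 Å (0.71).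

Which change goes first? As for the sequence, along the path N7-C5 changes before C8-H2. For the bond to oxygen, along the path O2-H2 lags behind N7-C5.

Where is the top of the path? According to the calculation, the transition state lies at 69% of the stretch of the path in which the bonds change. There the hydrogen is the atom to watch, and the calculation gives that at 69% of the stretch of the path in which the bonds change the electronic energy at B3LYP-D3(BJ)/def2-SVP in the gas phase is 68.3 kcal/mol above the minimum at the reactant end of the path, with N7-C5 at 1.64 Å (bond order 0.74), C8-H2 at 1.42 Å (0.47), O2-H2 at 1.29 Å (0.41).

How high is the climb, then? The calculation gives a barrier of 68.3 kcal/mol in electronic energy above the minimum at the reactant end of the path at B3LYP-D3(BJ)/def2-SVP in the gas phase. On the same geometries it also gives a barrier of 66.1 kcal/mol in electronic energy above the minimum at the reactant end of the path at ωB97M-V/def2-TZVP//B3LYP-D3(BJ)/def2-SVP in the gas phase.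

What remains is the product end of the path, where the thing to look at is the new methyl group and the oxygen that has given up its hydrogen. The calculation gives that at 99% of the stretch of the path in which the bonds change the electronic energy at B3LYP-D3(BJ)/def2-SVP in the gas phase is 56.2 kcal/mol above the minimum at the reactant end of the path, with N7-C5 at 1.55 Å (bond order 0.87), C8-H2 at 1.11 Å (0.86), O2-H2 at 1.98 Å (0.06).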